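`[CH2:8]=[N+:4]=[N-:2].C/[CH:5]=[CH:9]/C>>C[C@H:5]1[CH2:8][N:4]=[N:2][C@@H:9]1C`

`[CH2:8]=[N+:4]=[N-:2].COB(OC)/[CH:5]=[CH:9]/C>>COB(OC)[C@@H:5]1[CH2:8][N:4]=[N:2][C@H:9]1C`

The two reactions shown share their class: either one, taken from left to right as drawn, is a 1,3-dipolar cycloaddition of a diazo compound to an alkene.

The single change between the two structures is the group on C5: a methyl group in the methyl member, a dimethoxyboryl group in the dimethoxyboryl member. On the left-hand side of each reaction stand two separate molecules. One is the diazo compound, a chain of three atoms: the methylene carbon C8, then N4 with a positive formal charge, then N2 with a negative formal charge. The other is the alkene, whose double bond joins C5 and C9. On the right-hand side stands one molecule, a five-membered ring of the atoms C5, C8, N4, N2 and C9, with a formal charge on neither nitrogen. Two bonds are new on that side, in both reactions: C8-C5 forms, and N2-C9 forms. C8-N4 drops to a single bond, and C5-C9 drops to a single bond. The changed group sits directly on an atom whose bonds change, on both sides of the reaction: on the alkene carbon C5 at the left, and on the ring carbon C5 at the right.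

Lower means further towards the negative; at 1.0 kcal/mol or less apart, two reaction energies are too close to call; for both members the reaction energy is taken between the separate, relaxed molecules of the two sides, right-hand side less left-hand side; structures are not part of the comparison: reactants and products are those optimised at B3LYP-D3(BJ)/def2-SVP for both levels; what is compared throughout is the electronic reaction energy in the gas phase.

At B3LYP/def2-SVP, -27.1 kcal/mol is computed as the reaction energy of the methyl member, -26.0 kcal/mol as that of the dimethoxyboryl member: the methyl member is lower in reaction energy by 1.1 kcal/mol.

For the reaction energy at B3LYP-D3(BJ)/def2-SVP the calculation returns -33.0 kcal/mol for the methyl member and -32.4 kcal/mol for the dimethoxyboryl member, 0.6 kcal/mol from each other: no lower member is named.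

Run the dimethoxyboryl member's reaction forwards and the methyl member's backwards, on paper: the energy of that exchange is the dimethoxyboryl member's reaction energy less the methyl member's.

The methyl member's reaction energy shifts by -5.9 kcal/mol between B3LYP/def2-SVP and B3LYP-D3(BJ)/def2-SVP; the dimethoxyboryl member's shifts by -6.4 kcal/mol; the difference between the two changes by 0.5 kcal/mol, from +1.1 kcal/mol to +0.6 kcal/mol.

For 132 pairs from 150 reactions of the class, a pair's difference changes by a median of 0.5 kcal/mol, against 6.6 kcal/mol for a reaction energy alone, both as sizes; in eight pairs out of ten the change is 1.1 kcal/mol or less; of 91 pairs with a lower member at B3LYP/def2-SVP, that member is still the lower at B3LYP-D3(BJ)/def2-SVP in 80, the other one in none, and the call is too close in 11; this pair was itself counted.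

For a pair of the class that was not counted, the difference at B3LYP/def2-SVP serves as the estimate at B3LYP-D3(BJ)/def2-SVP, to within 1.1 kcal/mol eight times out of ten; of the 91 ranked pairs the ranking survives in 80; for a single reaction energy the median shift is 6.6 kcal/mol, two times the difference's 0.5 kcal/mol or more; the accuracy of either level is not what these counts test.

Held against that rule, this pair's difference changes by 0.5 kcal/mol, within the rule's 1.1 kcal/mol; at B3LYP/def2-SVP the lower reaction energy belongs to the methyl member; at B3LYP-D3(BJ)/def2-SVP the call is too close.

How often such an estimate holds was counted on some computed cases of the class; for further cases it may hold less often.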